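`C[C:1]1=[CH:5][C@@H:6](c2ccncc2)[O:2]1>>C[C:1](/[CH:5]=[CH:6]/c1ccncc1)=[O:2]`

`C[C:1]1=[CH:5][C@@H:6](Cc2ccccc2)[O:2]1>>C[C:1](/[CH:5]=[CH:6]/Cc1ccccc1)=[O:2]`

The two reactions shown share their class: either one, taken from left to right as drawn, is a four-electron ring opening of a 2H-oxete.

The 4-pyridyl member and the benzyl member share one core: on the left-hand side of each stands a four-membered ring of C1, C5, C6 and O2, with a methyl group on C1 and a double bond between C1 and C5. On the right-hand side of each stands an open chain, a methyl ketone with C1 as its carbonyl carbon and a carbon-carbon double bond next to it. In both reactions O2-C6 breaks, and that opens the ring. O2-C1 rises to a double bond. C5-C6 rises to a double bond. C1-C5 drops to a single bond. The one group that differs stands on C6. In the 4-pyridyl member, C6 carries a pyridine ring, bound directly through the ring carbon across from the nitrogen. In the benzyl member, C6 carries a methylene group, and the methylene bears a phenyl ring, one atom out from C6. Each group has that place on both sides of its reaction: on C6, the atom shared by O2-C6 on the left and C5-C6 on the right.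

The structures of reactants and products were optimised once, in the gas phase, and both media use them; only the medium changes; the reaction energies stay electronic and at B3LYP-D3(BJ)/def2-SVP; one definition serves both members: right-hand side less left-hand side, taken between the reactant and the product, each at its lowest located minimum; which member has the lower, that is the more negative, reaction energy is said only for differences above 1.0 kcal/mol.

The 4-pyridyl member's reaction energy in the gas phase amounts to -30.8 kcal/mol, the benzyl member's to -26.6 kcal/mol: a difference of 4.2 kcal/mol, and the 4-pyridyl member lies lower.

The 4-pyridyl member has a reaction energy of -32.6 kcal/mol in a conductor-like polarizable continuum model of acetonitrile, the benzyl member one of -28.5 kcal/mol; the 4-pyridyl member's reaction energy is the lower of the two, by 4.1 kcal/mol.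

The difference, the benzyl member's reaction energy less the 4-pyridyl member's, is what a formal exchange would cost or give: the benzyl member's reaction forwards together with the 4-pyridyl member's backwards.

From the gas phase to the conductor-like model of acetonitrile, -1.8 kcal/mol is the shift of the 4-pyridyl member's reaction energy and -1.9 kcal/mol that of the benzyl member's; the difference reads +4.2 kcal/mol in the gas phase and +4.1 kcal/mol in the conductor-like model of acetonitrile and so changes by 0.1 kcal/mol.

In this class, where 368 pairs of 264 reactions are counted, signs aside, the median is 1.0 kcal/mol for a reaction energy's shift and 0.6 kcal/mol for a difference's change, and 1.1 kcal/mol bounds the change in eight pairs out of ten; for the 303 pairs that can be ranked in the gas phase, the ranking in the conductor-like model of acetonitrile is the same in 289, reversed in none and too close to call in 14; this pair was itself counted.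

If a further pair from the class is to be judged, take the difference as it stands in the gas phase and use that value in the conductor-like model of acetonitrile: eight pairs out of ten stay within 1.1 kcal/mol; of the 303 ranked pairs the ranking survives in 289; the 0.6 kcal/mol of a difference compares with 1.0 kcal/mol for a reaction energy on its own: larger, though not double; agreement between the two settings is counted; the accuracy of the continuum model is a separate matter.

This pair's own difference changes by 0.1 kcal/mol between the two settings, within the rule's 1.1 kcal/mol; and the 4-pyridyl member keeps the lower reaction energy from the gas phase to the conductor-like model of acetonitrile.

How often such an estimate holds was counted on some computed cases of the class; for further cases it may hold less often.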